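`C[C:6]#[N+:5][S-:7].CC[C:1](C=O)=[CH2:4]>>CC[C@:1]1(C=O)[S:7][N:5]=[C:6](C)[CH2:4]1`

`[CH:6]#[N+:5][S-:7].CC[C:1](C=O)=[CH2:4]>>CC[C@@:1]1(C=O)[S:7][N:5]=[CH:6][CH2:4]1`

Read from left to right, both reactions drawn here are of one class: each is a 1,3-dipolar cycloaddition of a nitrile sulfide to an alkene.

Both reactions use the same alkene and join it to a nitrile sulfide through the same atoms. The alkene carries a formyl group and an ethyl group on C1, and its methylene end, C4, is double-bonded to C1. The nitrile sulfide is a chain of C6, N5 and S7, drawn with a triple bond between C6 and N5, a formal positive charge on N5 and a formal negative charge on S7. Two bonds form in each reaction: C6-C4 and S7-C1. No bond breaks as drawn. C4-C1 drops to a single bond, and C6-N5 is drawn as a double bond in the product. The drawn products carry no formal charges. One group differs: the methyl member has a methyl group on C6, and the hydrogen member has a hydrogen atom there. This group sits directly on C6, an atom that gains a bond. The formyl and ethyl groups remain on C1. Each product is a five-membered ring of sulfur, nitrogen and three carbons. Around the ring, S7 is bonded to N5, N5 to C6, C6 to C4, C4 to C1, and C1 back to S7.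

A barrier means, for both members, the height above the separated molecules; the kind of energy and the medium stay the same throughout: electronic energy, in the gas phase; each structure is the one optimised at B3LYP-D3(BJ)/def2-SVP, whatever the level of its energy; no lower barrier is named where the two lie within 1.0 kcal/mol. The methyl member's barrier stands at 10.6 kcal/mol and the hydrogen member's at 9.3 kcal/mol at B3LYP/def2-SVP, a gap of 1.3 kcal/mol with the hydrogen member as the lower. At B3LYP-D3(BJ)/def2-SVP, the methyl member has a barrier of 2.2 kcal/mol and the hydrogen member one of 2.2 kcal/mol; no gap shows to the tenth: too close to call. The change from B3LYP/def2-SVP to B3LYP-D3(BJ)/def2-SVP moves the methyl member's barrier by -8.4 kcal/mol and the hydrogen member's by -7.1 kcal/mol; the hydrogen member's barrier less the methyl member's makes a gap of -1.3 kcal/mol before the change and of 0.0 kcal/mol after, a move of 1.3 kcal/mol. Taking the counted pairs of the class together, 522 pairs of 364 reactions, a single barrier moves by a median of 9.3 kcal/mol, the gap of a pair by a median of 0.6 kcal/mol, signs left aside; eight of ten gaps keep within 1.8 kcal/mol; among the 317 pairs with a called gap at B3LYP/def2-SVP the order is the same at B3LYP-D3(BJ)/def2-SVP for 227, the other way round for 8 and too close to call for 82; this pair is among those counted. Where a further pair of the class comes in, what the gap is at B3LYP/def2-SVP serves as the estimate at B3LYP-D3(BJ)/def2-SVP, and 1.8 kcal/mol is what eight of ten keep within; against a gap's 0.6 kcal/mol, a barrier's own median move is 9.3 kcal/mol: twice as much or more; the 1.8 kcal/mol comes from the spread of the gaps' moves and holds nothing of the error of either level. For this pair the gap's move is 1.3 kcal/mol: within the 1.8 kcal/mol of eight in ten; and the order that is called at B3LYP/def2-SVP cannot be called at B3LYP-D3(BJ)/def2-SVP.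

How often such an estimate holds was counted on some computed cases of the class; for further cases it may hold less often.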